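`COC(=O)C[C:8]#[N+:9][S-:7].c1ccc([C:1]#[CH:3])nc1>>COC(=O)C[c:8]1[n:9][s:7][c:1](-c2ccccn2)[cH:3]1`

`COC(=O)C[C:8]#[N+:9][S-:7].FC(F)[C:1]#[CH:3]>>COC(=O)C[c:8]1[n:9][s:7][c:1](C(F)F)[cH:3]1`

Taken from left to right as drawn, the one reaction is a 1,3-dipolar cycloaddition of a nitrile sulfide to an alkyne and so is the other.

Both the 2-pyridyl member and the difluoromethyl member start from one and the same nitrile sulfide, `COC(=O)C[C:8]#[N+:9][S-:7]`, in which C8 carries a methylene group bearing the methyl ester and is bonded to N9, with N9 bonded to S7. On the left-hand side of the 2-pyridyl member, this molecule stands beside the alkyne `[CH:3]#[C:1]c1ccccn1`; on the left-hand side of the difluoromethyl member, it stands beside the alkyne `[CH:3]#[C:1]C(F)F`. In each alkyne, C3 is the terminal carbon, carrying hydrogen, and C1 carries the substituent. The right-hand side of each reaction is a single molecule: `COC(=O)C[c:8]1[cH:3][c:1](-c2ccccn2)[s:7][n:9]1` for the 2-pyridyl member and `COC(=O)C[c:8]1[cH:3][c:1](C(F)F)[s:7][n:9]1` for the difluoromethyl member. Two new bonds join the molecules of the left-hand side: C8-C3 forms and S7-C1 forms. No bond between labelled atoms is gone. C8-N9, drawn as a triple bond on the left, is a ring bond on the right, and the same holds for C3-C1. The ring on the right-hand side has five members. The one group that is changed is the substituent on C1: a pyridine ring joined through the carbon next to its nitrogen in the 2-pyridyl member, and a carbon bearing two fluorine atoms and one hydrogen in the difluoromethyl member. On both sides of each reaction, this group is bonded directly to C1, an atom whose bonds change.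

Either member's reaction energy is a difference between the separate, relaxed molecules of the two sides: right-hand side less left-hand side; structures are not part of the comparison: reactants and products are the gas-phase ones in both media; lower means further towards the negative; at 1.0 kcal/mol or less apart, two reaction energies are too close to call; the four reaction energies are electronic energies, computed at B3LYP-D3(BJ)/def2-SVP. Taken in the gas phase, the reaction energy is -88.6 kcal/mol in the 2-pyridyl member's case and -87.2 kcal/mol in the difluoromethyl member's: the 2-pyridyl member is lower in reaction energy by 1.4 kcal/mol. The reaction energies in a conductor-like polarizable continuum model of toluene are -85.3 kcal/mol (the 2-pyridyl member) and -84.1 kcal/mol (the difluoromethyl member); the difference comes to 1.2 kcal/mol, and the lower value belongs to the 2-pyridyl member. Subtracting the 2-pyridyl member's reaction energy from the difluoromethyl member's gives the energy of a formal exchange: the difluoromethyl member's reaction forwards, the 2-pyridyl member's backwards. As the medium changes, the 2-pyridyl member's reaction energy shifts by +3.3 kcal/mol, the difluoromethyl member's by +3.1 kcal/mol; the difference reads +1.4 kcal/mol in the gas phase and +1.2 kcal/mol in the conductor-like model of toluene and so changes by 0.2 kcal/mol. Within the class (363 counted pairs from 281 reactions), the median shift of a reaction energy is 1.8 kcal/mol in size, the median change of a difference 0.2 kcal/mol; eight in ten differences change by 0.6 kcal/mol or less; a lower member can be named in the gas phase in 186 pairs: in the conductor-like model of toluene the same member is lower in 176, the other in none, and the call is too close in 10; this pair was itself counted. Looking ahead to the next pair of this class, the difference in the gas phase is kept as the estimate in the conductor-like model of toluene, with 0.6 kcal/mol either way covering eight cases out of ten; of the 186 ranked pairs the ranking survives in 176; the 0.2 kcal/mol of a difference compares with 1.8 kcal/mol for a reaction energy on its own: at least double; the counts compare one setting with the other and give no verdict on the continuum model. This pair: a change of 0.2 kcal/mol in the difference, within the 0.6 kcal/mol that covers eight pairs in ten; and the 2-pyridyl member keeps the lower reaction energy from the gas phase to the conductor-like model of toluene.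

How often such an estimate holds was counted on some computed cases of the class; for further cases it may hold less often.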